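Notes on the two ways this addition can go. Start with what sits where. `C[C:7]#[N+:6][S-:4]` is a short chain: a methyl group on C7, then N6 with a formal plus charge, then S4 at the end with a formal minus charge. C7 is triple-bonded to N6, and S4 carries no other group. The other partner, `[CH:1]1=[C:3](c2ncco2)CCC1`, is a five-membered carbon ring with one double bond and an oxazole ring attached to it. That double bond is C1-C3. C3 is the ring carbon that carries the oxazole ring and has no hydrogen. C1, next to it, has one hydrogen.

The two ends of the chain have to bond to the two ends of the double bond, and there are two ways to pair them. Path 1 is `C[C:7]#[N+:6][S-:4].c1coc([C:3]2=[CH:1]CCC2)n1>>C[C:7]1=[N:6][S:4][C@:3]2(c3ncco3)CCC[C@H:1]12`: C7-C1 forms and S4-C3 forms, giving `CC1=NS[C@]2(c3ncco3)CCC[C@H]12`. Path 2 is `C[C:7]#[N+:6][S-:4].c1coc([C:3]2=[CH:1]CCC2)n1>>C[C:7]1=[N:6][S:4][C@@H:1]2CCC[C@:3]12c1ncco1`: C7-C3 forms and S4-C1 forms, giving `C[C:7]1=[N:6][S:4][C@@H:1]2CCC[C@:3]12c1ncco1`. On both paths C1-C3 drops to a single bond, and the triple bond between C7 and N6 becomes a double bond. The pairing is the one thing that differs.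

From the structures one would expect C3 to be the trouble spot: it already has three carbons on it and would end up quaternary in the product. The forecaster reasoned that making C7-C3 on path 2 would push the methyl group into the oxazole ring and the ring framework. The forecaster expected that the long sulfur-carbon bond of path 1 would absorb the pressure at C3, and that the methyl group would sit over the plain methine C1. The forecaster assumed that the carbon-carbon bond would form ahead of the carbon-sulfur bond. It reasoned that the charge on the ring carbon left unbonded would be tolerated best at C3, which would suit path 1. The forecaster judged that the two arguments would reinforce each other. The forecaster expected that path 1 would have the lower barrier. It guessed a figure for the gap as well.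

What follows is electronic energy at ωB97M-V/def2-TZVP on geometries from B3LYP-D3(BJ)/def2-SVP in the gas phase wherever nothing else is named, with each barrier counted from the separated molecules. On the order of the two barriers, the blind forecast that path 1 would have the lower barrier does not hold: the barrier in electronic energy above the separated molecules at ωB97M-V/def2-TZVP//B3LYP-D3(BJ)/def2-SVP in the gas phase on path 2, 6.6 kcal/mol, is lower than that on path 1, 8.6 kcal/mol. The blind forecast of 2.0 kcal/mol for the gap by which path 1 would lie below the other, both barriers taken in electronic energy above the separated molecules at ωB97M-V/def2-TZVP//B3LYP-D3(BJ)/def2-SVP in the gas phase, came out 4.0 kcal/mol too large.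

The calculation has it that the barrier in electronic energy above the separated molecules at ωB97M-V/def2-TZVP//B3LYP-D3(BJ)/def2-SVP in the gas phase of path 1 lies 2.0 kcal/mol above that of path 2. Path 2 is favoured over path 1, of the paths computed.

Now into the transition states, one path at a time. Bond orders are Wiberg bond orders in the IAO basis, at B3LYP-D3(BJ)/def2-SVP. Path 1 has two forming bonds to watch: C7-C1 has made 32% of its change in bond order at the transition state of path 1, and S4-C3 has made 20% of its change in bond order. On path 2 the partners of the two ring carbons swap: C7-C3 has made 28% of its change in bond order at the transition state of path 2, and S4-C1 has made 35% of its change in bond order. By this measure, the forecaster's assumption that the carbon-carbon bond would lead does not hold on this path, though it does on the other.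

Next, the two bonds of each path taken as a pair. The mean share of their change in bond order that the two forming bonds have made at the transition state of path 1, 26%, is smaller than that at the transition state of path 2, 32%. Then the balance between the forming bonds within each path: the synchronicity at the transition state of path 2, 0.88, is larger than that at the transition state of path 1, 0.77. As for where the saddle point sits along the way, the transition state is early in both paths.

What about the far side of the fork, the two products? The reaction energy in electronic energy between the separate, relaxed molecules of the two sides at ωB97M-V/def2-TZVP//B3LYP-D3(BJ)/def2-SVP in the gas phase on path 2, -48.2 kcal/mol, and that on path 1, -48.5 kcal/mol, are about the same.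

Last question: how far does the gap hang on the method? The barrier in electronic energy above the separated molecules at B3LYP-D3(BJ)/def2-SVP in the gas phase on path 2, 2.3 kcal/mol, and that on path 1, 2.8 kcal/mol, are about the same.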